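The two molecules are `[CH2:5]=[CH:9][CH:6]=[CH2:8]`, a chain of four carbons with a methylene group at either end, and `[CH2:2]=[C:4](C)S(C)(=O)=O`, whose double bond joins the methylene carbon C2 to C4. C4 bears a methyl group and a methylsulfonyl group. In the product `C[C@:4]1(S(C)(=O)=O)[CH2:8][CH:6]=[CH:9][CH2:5][CH2:2]1` the bonds C5-C2 and C8-C4 are new bonds, and C4 has four non-hydrogen neighbours. C9-C6 rises to a double bond, while C5-C9, C6-C8 and C2-C4 drop to single bonds.

How high should the climb be? The forecaster reasoned that the sulfonyl group pulls electrons away from the double bond and so helps the pairing with the four-carbon partner. It thought that the methyl group on C4 works against this, since it would add some electron density and would hamper the closing at C4. On balance the forecaster expected a barrier somewhat above that of the unsubstituted parent case.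

What should the reaction energy be? The forecaster argued that exchanging two pi bonds for two sigma bonds should release a great deal of energy. It expected the fully substituted C4 to take something back from that.

A convention comes before any number: energies are given in electronic energy at ωB97M-V/def2-TZVP//B3LYP-D3(BJ)/def2-SVP in the gas phase, unless something else is named, and a barrier is counted from the separated molecules. For the saddle point, a ring of six reacting atoms in the exo shape, the calculation finds a 17.6 kcal/mol barrier in electronic energy above the separated molecules at ωB97M-V/def2-TZVP//B3LYP-D3(BJ)/def2-SVP in the gas phase. On the height of this climb, the blind forecast of 24.0 kcal/mol for the barrier in electronic energy above the separated molecules at ωB97M-V/def2-TZVP//B3LYP-D3(BJ)/def2-SVP in the gas phase was 6.4 kcal/mol too high. Across the whole step there is a -48.9 kcal/mol reaction energy in electronic energy between the separate, relaxed molecules of the two sides at ωB97M-V/def2-TZVP//B3LYP-D3(BJ)/def2-SVP in the gas phase. The blind forecast of -40.0 kcal/mol for the reaction energy in electronic energy between the separate, relaxed molecules of the two sides at ωB97M-V/def2-TZVP//B3LYP-D3(BJ)/def2-SVP in the gas phase was 8.9 kcal/mol too high.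

What becomes of the same saddle point in other kinds of energy? Zero-point energy is the vibrational energy that a molecule keeps even in its lowest state. With it included, going from electronic energy to electronic energy with zero-point energy at B3LYP-D3(BJ)/def2-SVP in the gas phase raises the barrier, counted from the separated molecules, by 2.2 kcal/mol. For the enthalpy, going from electronic energy to enthalpy at B3LYP-D3(BJ)/def2-SVP in the gas phase raises the barrier, counted from the separated molecules, by 1.1 kcal/mol. The free energy comes next, and here the computed value is a 33.1 kcal/mol barrier in free energy (low modes after Grimme, 1 atm) above the separated molecules at ωB97M-V/def2-TZVP//B3LYP-D3(BJ)/def2-SVP in the gas phase. With the standard state changed, the same treatment yields a 31.3 kcal/mol barrier in free energy (low modes after Grimme, 1 M) above the separated molecules at ωB97M-V/def2-TZVP//B3LYP-D3(BJ)/def2-SVP in the gas phase.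

From where else can the count start? The two partners form a complex on their way to the saddle point, and from that zero the step has a 19.4 kcal/mol barrier in electronic energy above the complex of the two partners at ωB97M-V/def2-TZVP//B3LYP-D3(BJ)/def2-SVP in the gas phase.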